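`O=c1o[cH:9][c:1](C(F)(F)F)[cH:7][cH:2]1.C[C:4]#[C:3]Br>>C[C:4]1=[C:3](Br)[C@@H:2]2C(=O)O[C@H:9]1[C:1](C(F)(F)F)=[CH:7]2`

`O=c1o[cH:9][c:1](C(F)(F)F)[cH:7][cH:2]1.CS[C:3]#[C:4]C>>CS[C:3]1=[C:4](C)[C@H:9]2OC(=O)[C@@H:2]1[CH:7]=[C:1]2C(F)(F)F`

The pair shown is made of two reactions of a single class: each time, from left to right as drawn, a Diels-Alder reaction of a 2-pyrone with an alkyne.

The bromo member and the methylthio member differ at one position, the group on C3: a bromine atom in the bromo member, and a methylthio group, bound through sulfur, in the methylthio member. The left-hand side of each reaction holds two molecules. One is a pyrone with a trifluoromethyl group on C1; in its ring, C2 is bonded to the carbonyl carbon, C9 to the ring oxygen, and C7 stands between C2 and C1. The other is an alkyne whose triple bond joins C3 to C4, with a methyl group on C4. The right-hand side of each reaction is one bridged bicyclic molecule with C2 and C9 as bridgeheads, linked by three bridges of two atoms each: C3 and C4, C7 and C1, and the carbonyl carbon with the ring oxygen. The right-hand side has two bonds that the left-hand side lacks, C2-C3 and C9-C4. No bond between two atoms is gone. C3-C4, a triple bond on the left, is a double bond on the right; C2-C7 and C1-C9 drop to a single bond; C7-C1 rises to a double bond. The changed group sits directly on an atom whose bonds change: on the left on the alkyne carbon C3, on the right on the same carbon, now bonded to the bridgehead C2 and doubly bonded to C4.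

The structures of reactants and products were optimised once, at B3LYP-D3(BJ)/def2-SVP, and both levels use them; one definition serves both members: right-hand side less left-hand side, taken between the separate, relaxed molecules of the two sides; the reaction energies compared are electronic ones, for the gas phase; two reaction energies within 1.0 kcal/mol of each other are too close to call; otherwise the more negative one is named as the lower.

Taken at B3LYP-D3(BJ)/def2-SVP, the reaction energy is -43.2 kcal/mol in the bromo member's case and -39.2 kcal/mol in the methylthio member's: the bromo member is lower in reaction energy by 4.0 kcal/mol.

The reaction energies at B3LYP-D3(BJ)/def2-TZVP are -37.0 kcal/mol (the bromo member) and -31.9 kcal/mol (the methylthio member): a difference of 5.1 kcal/mol, and the bromo member lies lower.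

Subtracting the bromo member's reaction energy from the methylthio member's gives the energy of a formal exchange: the methylthio member's reaction forwards, the bromo member's backwards.

The shifts from B3LYP-D3(BJ)/def2-SVP to B3LYP-D3(BJ)/def2-TZVP are +6.2 kcal/mol (the bromo member) and +7.3 kcal/mol (the methylthio member); that takes the difference from +4.0 kcal/mol to +5.1 kcal/mol: a change of 1.1 kcal/mol.

The count for this class covers 550 pairs built from 320 reactions: the median shift of a reaction energy is 7.0 kcal/mol in size, the median change of a difference 0.6 kcal/mol; eight in ten differences change by 1.0 kcal/mol or less; for the 430 pairs that can be ranked at B3LYP-D3(BJ)/def2-SVP, the ranking at B3LYP-D3(BJ)/def2-TZVP is the same in 391, reversed in none and too close to call in 39; the pairs counted for the class include this pair.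

For one more pair from the class, take the difference at B3LYP-D3(BJ)/def2-TZVP to be its value at B3LYP-D3(BJ)/def2-SVP: within 1.0 kcal/mol of that value eight times out of ten; of the 430 ranked pairs the ranking survives in 391; a difference changes by 0.6 kcal/mol in the median, a reaction energy on its own shifts by 7.0 kcal/mol: at least twice as much; agreement between the two settings is counted; the accuracy of either level is a separate matter.

For this pair the rule is off by 1.1 kcal/mol, a miss outside the 1.0 kcal/mol that covers eight pairs in ten; the ranking is the same both times: the bromo member lies lower at B3LYP-D3(BJ)/def2-SVP and at B3LYP-D3(BJ)/def2-TZVP.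

How often such an estimate holds was counted on some computed cases of the class; for further cases it may hold less often.

With the geometries unchanged, a better level, ωB97M-V/def2-TZVP, gives reaction energies of -45.2 kcal/mol for the bromo member and -40.6 kcal/mol for the methylthio member.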